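`C[C@@:1]1(Oc2ccccc2)[CH2:5][O:4][C:2]1=O`

Which bonds have to be made and broken here: C1-C2, C5-O4, C1-C5 or O4-C2? Read them off the drawing with me: `C[C@@:1]1(Oc2ccccc2)[CH2:5][O:4][C:2]1=O>>C[C:1](Oc1ccccc1)=[CH2:5].O=[C:2]=[O:4]`. As drawn, from left to right, this step is a loss of carbon dioxide from a beta-lactone ([2+2] cycloreversion to an alkene).

Start on the left. You have one molecule, a beta-lactone, and its four-membered ring holds a carbonyl group. What makes up that ring? C1 is bonded to C2 and to C5, the methylene carbon C5 is bonded to O4, and O4 is bonded to the carbonyl carbon C2. What else sits on C1? A methyl group and a phenoxy group, and C1 is a stereocentre as drawn. Now look to the right, where you find two molecules: the alkene `[CH2:5]=[C:1](C)Oc1ccccc1`, which has no stereocentre, and carbon dioxide, `O=[C:2]=[O:4]`. Which bonds are gone? C1-C2 breaks, and C5-O4 breaks. Which bonds are new? You find no pair of atoms joined on the right that is apart on the left. C1-C5 rises to a double bond, the one of the alkene, and O4-C2 rises to a double bond, one of the two in carbon dioxide. The other one is the carbonyl group of the lactone.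

The energies are electronic, in the gas phase; each reaction energy is taken between the separate, relaxed molecules of the two sides; both levels are run on one set of geometries, from B3LYP-D3(BJ)/def2-SVP. This step's reaction energy reads -17.5 kcal/mol at M06-2X/def2-TZVP and -16.2 kcal/mol at ωB97M-V/def2-TZVP: a shift of +1.3 kcal/mol. Within the class, over 172 counted steps, the same change of level shifts the reaction energy by +1.9 kcal/mol in the median, by +1.2 kcal/mol to +2.3 kcal/mol in eight of ten; this step is not among those counted; it lies inside that span. For a further step of this class, the estimate of the reaction energy at ωB97M-V/def2-TZVP is the value at M06-2X/def2-TZVP plus 1.9 kcal/mol, usually to within 0.7 kcal/mol, that span's farthest reach from its median; the margin is on the shift between the two levels alone, not on how accurate either level is. Applied to this step, the rule turns -17.5 kcal/mol into -15.6 kcal/mol (plus 1.9 kcal/mol); at ωB97M-V/def2-TZVP the calculation gives -16.2 kcal/mol; the difference, 0.6 kcal/mol, is inside the margin; if the 1.9 kcal/mol is left out, the gap comes to 1.3 kcal/mol.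

How often such an estimate holds was counted on some computed cases of the class; for further cases it may hold less often.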